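Question: the reactant `CC#CC=O` has two rival channels among those calculated; which bonds change in each, what does each saddle point look like, and what barrier does each have?

Both channels share one reactant and one breaking bond. With the labels of channel 2 the reactant reads `CC#C[CH:8]=[O:9]`: a methyl group, a triple bond between two carbons, and an aldehyde carbon C8 that carries H8 and the double bond to O9. Each channel takes H8 away from C8. The fork lies in the atom that receives H8.

Channel 2 is `CC#C[CH:8]=[O:9]>>C[C+]=C=[C-:8][OH:9]`. C8-H8 breaks and O9-H8 forms. The product is one molecule, `C[C+]=C=[C-:8][OH:9]`, drawn with a hydroxyl group on C8 and with formal charges on two carbons. The reacting atoms C8, H8 and O9 form a ring of three atoms at the transition state.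

Channel 1 is `O=[CH:8][C:5]#[C:3][CH3:10]>>O=[C:8]=[C:5]=[C:3]=[CH2:10].[H][H]`. Here the partner of H8 is H10, a hydrogen of the methyl carbon C10 at the other terminus of the chain. C8-H8 breaks, C10-H10 breaks, and H10-H8 forms. The product side holds a chain of cumulated double bonds, `[CH2:10]=[C:3]=[C:5]=[C:8]=O`, beside dihydrogen, `[H][H]`. The reacting atoms H8, C8, C5, C3, C10 and H10 form a ring of six atoms at the transition state.

Three things are open. How far have the changing bonds come at each saddle point? Does H8 carry the same charge in both? How high is each barrier?

For the bonds and charges, bond orders are Wiberg bond orders in the IAO basis and charges are IAO charges, at B3LYP-D3(BJ)/def2-SVP on the data set's geometries. In the three-membered ring, the two forming and breaking bonds have made 40% of their change in bond order on average at the transition state of channel 2. In the six-membered ring, the three forming and breaking bonds have made 59% of their change in bond order on average at the transition state of channel 1. On the position of the saddle points, the transition state is central in both channels. Channel 1 breaks two bonds to hydrogen, and of these the calculation finds that at the transition state of channel 1, C10-H10 and C8-H8 are about equally far along. How evenly do the changes go within each channel? On this measure, the synchronicity at the transition state of channel 1, 0.95, is larger than that at the transition state of channel 2, 0.87.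

Next the charges on the hydrogen and its neighbours. Channel 2 has H8 with a charge of 0.37 e at the transition state of channel 2, between C8 with a charge of 0.01 e and O9 with a charge of -0.43 e. Channel 1 has H8 with a charge of -0.03 e at the transition state of channel 1 and H10 with a charge of 0.07 e. The two carbons that give up these hydrogens are C8 with a charge of 0.38 e and C10 with a charge of -0.34 e.

Now the energies: energies are given in electronic energy at ωB97X-D3/def2-TZVP in the gas phase, unless something else is named, and a barrier is counted from the reactant as the data set optimised it. The energies at ωB97X-D3/def2-TZVP are those of the data set of Grambow, Pattanaik and Green; the set checked for each saddle point that the motion of the imaginary mode fits the bonds that change and reports no path followed down from any of them; bond orders, charges and any energy named at B3LYP-D3(BJ)/def2-SVP are ours, on the data set's geometries. For the two product sides, the reaction energy in electronic energy at ωB97X-D3/def2-TZVP in the gas phase (between the two sides as the data set optimised them) on channel 1, 39.5 kcal/mol, is lower than that on channel 2, 46.5 kcal/mol. For the two barriers told, from channel 1 to channel 2 the barrier in electronic energy at ωB97X-D3/def2-TZVP in the gas phase (above the reactant as the data set optimised it) goes up by 6.0 kcal/mol, from 76.2 kcal/mol to 82.2 kcal/mol. No winner is named among these channels: the data set holds further channels from this reactant that are not told here.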